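Start with `CO[C@H:9]1[C:7](=O)[CH:5]=[C:8]1c1ccco1` and what sits on its ring. The ring has four members, all carbon. C9 carries a methoxy group and a hydrogen, C7 is the carbonyl carbon, C5 carries a hydrogen, and C8 carries a furan ring, joined through the furan carbon beside the furan oxygen. C5 and C8 share the ring's double bond. C9 is bonded to C7 and C8, and so is C5.

What does the step do to this ring? As drawn, it reads `CO[C@H:9]1[C:7](=O)[CH:5]=[C:8]1c1ccco1>>CO/[CH:9]=[C:8](\c1ccco1)[CH:5]=[C:7]=O`. C7-C9 breaks, so the ring opens. C7-C5 rises to a double bond, and C7 ends with two double bonds, one to C5 and one to oxygen. C8-C9 rises to a double bond, and C5-C8 drops to a single bond. The methoxy group stays on C9 and the furan ring stays on C8. As drawn, from left to right, this step is an electrocyclic ring opening of a cyclobutenone to a vinylketene.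

Where do the structures of this step come from? The saddle point and the minima on both sides were optimised at B3LYP-D3(BJ)/def2-SVP, and every other level named here is a single point on those geometries. Two questions are open. How high is the saddle point above the reactant, and on which side of zero does the reaction energy fall? And how far do these numbers differ from level to level?

Take the geometry's own level to begin with. Energies are given in electronic energy at B3LYP-D3(BJ)/def2-SVP in the gas phase, unless something else is named, and a barrier is counted from the reactant at its lowest located minimum. For this step the calculation gives a barrier of 21.7 kcal/mol in electronic energy above the reactant at its lowest located minimum at B3LYP-D3(BJ)/def2-SVP in the gas phase. The two sides of the step come out with a reaction energy of -1.1 kcal/mol in electronic energy between the separate, relaxed molecules of the two sides at B3LYP-D3(BJ)/def2-SVP in the gas phase.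

The next level differs from the geometry's own in both functional and basis set. What do the same structures give there? The saddle point comes out with a barrier of 25.7 kcal/mol in electronic energy above the reactant at its lowest located minimum at ωB97M-V/def2-TZVP//B3LYP-D3(BJ)/def2-SVP in the gas phase. The two sides carry a reaction energy of 1.1 kcal/mol in electronic energy between the separate, relaxed molecules of the two sides at ωB97M-V/def2-TZVP//B3LYP-D3(BJ)/def2-SVP in the gas phase. Going from B3LYP-D3(BJ)/def2-SVP to ωB97M-V/def2-TZVP//B3LYP-D3(BJ)/def2-SVP, in electronic energy in the gas phase, raises the barrier, counted from the reactant at its lowest located minimum, by 4.0 kcal/mol.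

The two remaining levels share one functional, and each has its own basis set. The first of them has the basis set of the level just taken. What does it give for this saddle point? The answer is a barrier of 25.8 kcal/mol in electronic energy above the reactant at its lowest located minimum at ωB97X-D/def2-TZVP//B3LYP-D3(BJ)/def2-SVP in the gas phase. The two sides carry a reaction energy of 1.7 kcal/mol in electronic energy between the separate, relaxed molecules of the two sides at ωB97X-D/def2-TZVP//B3LYP-D3(BJ)/def2-SVP in the gas phase. Going from B3LYP-D3(BJ)/def2-SVP to ωB97X-D/def2-TZVP//B3LYP-D3(BJ)/def2-SVP, in electronic energy in the gas phase, raises the barrier, counted from the reactant at its lowest located minimum, by 4.1 kcal/mol.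

That leaves the other basis set. What stands there for the same structures? The saddle point has a barrier of 26.3 kcal/mol in electronic energy above the reactant at its lowest located minimum at ωB97X-D/6-311+G(d,p)//B3LYP-D3(BJ)/def2-SVP in the gas phase. The two sides carry a reaction energy of 2.4 kcal/mol in electronic energy between the separate, relaxed molecules of the two sides at ωB97X-D/6-311+G(d,p)//B3LYP-D3(BJ)/def2-SVP in the gas phase. Going from B3LYP-D3(BJ)/def2-SVP to ωB97X-D/6-311+G(d,p)//B3LYP-D3(BJ)/def2-SVP, in electronic energy in the gas phase, raises the barrier, counted from the reactant at its lowest located minimum, by 4.6 kcal/mol.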